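Take the reactant end of the path, where every bond still stands as drawn: `CO[C:6]1=[C:4](C2CCC2)[CH2:3][O:2][C:8](=O)[CH2:9]1>>CO[C:6]([C:4](C1CCC1)=[CH2:3])=[CH2:9].O=[C:8]=[O:2]`. The step drawn here, read from left to right, is a retro-hetero-Diels-Alder loss of carbon dioxide from a 3,6-dihydro-2-pyranone to a diene.

On the left sits one molecule, `CO[C:6]1=[C:4](C2CCC2)[CH2:3][O:2][C:8](=O)[CH2:9]1`, a six-membered ring that holds a cyclic ester. Walk round it by the labels: C6, C4, C3, O2, C8, C9, and back to C6. The ring oxygen is O2, tied to C3 on one side and to C8 on the other. C8 is the carbonyl carbon of the ester, and its double-bonded oxygen stands outside the ring. C9 is a methylene group between that carbonyl carbon and C6. C3 is the other methylene group of the ring, between O2 and C4. The one carbon-carbon double bond of the ring runs between C6 and C4.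

What sits on the reacting atoms? C6 carries a methoxy group, joined through its oxygen. C4 carries a cyclobutyl group, joined through one carbon of its four-membered ring. Each end of the ring double bond therefore has a substituent and no hydrogen. C3 and C9 each carry two hydrogens, and C8 carries its carbonyl oxygen.

Now the right side, which holds two molecules. The diene `[CH2:9]=[C:6](OC)[C:4](=[CH2:3])C1CCC1` is an open chain of four carbons, C9, C6, C4 and C3, with the methoxy group still on C6 and the cyclobutyl group still on C4. C9 and C3 are its two methylene ends. The other product, `O=[C:8]=[O:2]`, is carbon dioxide, built from C8, O2 and the carbonyl oxygen of the ester.

To get from left to right, two bonds of the ring must break. C9-C8 breaks, and the carbonyl carbon comes away from the carbon chain. C3-O2 breaks, and the ring oxygen comes away from C3. Four bonds change their order. C9-C6 rises to a double bond. C4-C3 rises to a double bond. C6-C4 drops to a single bond. O2-C8 rises to a double bond, and C8 ends up with double bonds to both its oxygens. All six changes belong to the same step, running from the one ring on the left to the two molecules on the right.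

A bond's progress is the share made of its change in Wiberg bond order from end to end of the path; the energies, electronic, in the gas phase, at B3LYP-D3(BJ)/def2-SVP, count from the minimum at the reactant end of the path. The step has a barrier of 28.9 kcal/mol and a reaction energy of -5.0 kcal/mol. At the saddle point C9-C8 measures 1.66 Å (bond order 0.74) and C3-O2 measures 2.18 Å (bond order 0.28). The 409 steps of its class, computed alike, have a median of 53% for how far the two breaking bonds have come at the saddle point, and eight of ten lie between 50% and 56%; here it is 46% on the mean: this step lies under the lower end of that span. Up to a reaction energy of -0.4 kcal/mol, their median, these steps make up the half with the lower reaction energies, with saddle points at a median of 53%; the other half at 54%: within a point of each other: in this class the two halves do not part; this step is of the half with the lower reaction energies. Beside two other classes computed alike, from the most downhill on, each with its median reaction energy and the median of how far the bonds have come at its saddle points: a 1,3-dipolar cycloaddition of a nitrile oxide to an alkene, 1,461 steps: -34.6 kcal/mol, 26%; a 6 pi electrocyclic ring closure, 174 steps: -22.7 kcal/mol, 40%; this step's class, 409 steps: -0.4 kcal/mol, 53%. In 0 of every 100 steps of this step's class the bond that stands in C9-C8's place is further along at the saddle point than the one in C3-O2's, in 100 the other way round; in 0 the two are level or no call can be made; in this step C3-O2 is the further along. Within 3 points of the median of this step's class: there lie eight of ten or more of its steps, and so much a next step of the class has to allow for. At the more reliable ωB97M-V/def2-TZVP the median reaction energy for the 1,3-dipolar cycloaddition of a nitrile oxide to an alkene would be about -45 kcal/mol in place of -34.6 kcal/mol.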